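Which bonds are made and broken in `CO/[CH:6]=[CH:8]/[CH2:1][O:5][C:4]#[N:7]>>CO[C@@H:6]([CH:8]=[CH2:1])[N:7]=[C:4]=[O:5]`, and what sits at the reacting atoms? As drawn, from left to right, this step is a [3,3]-sigmatropic rearrangement of an allylic cyanate or thiocyanate to an isocyanate or isothiocyanate. N7-C6 is the bond to be made and O5-C1 the bond to be broken, and at the transition state the reacting atoms form a ring of six atoms. The reactant is an open chain: the methylene carbon C1 carries O5, and O5 carries the cyano group of C4 and N7. C1 is also joined to C8, and C8 is double-bonded to C6, which bears a methoxy group and one hydrogen. The product is an isocyanate. C4-O5 rises to a double bond, and N7-C4, triple in the reactant, is drawn double. C8-C6 drops to a single bond, and C1-C8 rises to a double bond, with C1 as the methylene end of a vinyl group. C6 carries four different groups, the methoxy group, hydrogen, N7 and the vinyl group, and is drawn as a stereocentre of one configuration. The two levels differ in how the energy is computed, not in the structures: the geometries are those of B3LYP-D3(BJ)/def2-SVP; reaction energies are differences between the reactant and the product, each at its lowest located minimum; all energies are electronic energies in the gas phase. This step's reaction energy is -25.8 kcal/mol at B3LYP-D3(BJ)/def2-SVP and -23.4 kcal/mol at ωB97M-V/def2-TZVP; that is a shift of +2.4 kcal/mol. Within the class, over 378 counted steps, shifts run from +2.3 kcal/mol to +8.8 kcal/mol in eight cases of ten, with a median of +5.6 kcal/mol; this step, one of those counted, lies inside that span. Given a further step of the class, the class's rule gives that step's reaction energy at ωB97M-V/def2-TZVP as the one at B3LYP-D3(BJ)/def2-SVP plus 5.6 kcal/mol, give or take 3.3 kcal/mol, as far as that span reaches from the median; the margin tells how well the one level can stand in for the other in this class, not how accurate either is. On this step: -25.8 kcal/mol plus 5.6 kcal/mol gives -20.2 kcal/mol, against -23.4 kcal/mol at ωB97M-V/def2-TZVP, 3.2 kcal/mol away, inside the margin.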